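In `FC(F)(F)c1cccc([CH2:8][C:4]Cl)c1`, C4 is drawn with two bonds, one to chlorine and one to C8. C8 carries two hydrogens, H8 among them, and a benzene ring, and that ring bears a trifluoromethyl group in the meta position relative to C8. In the product, `FC(F)(F)c1cccc(/[CH:8]=[CH:4]/Cl)c1`, C4 holds chlorine and the former H8, while C8 holds its remaining hydrogen and the ring.

The step drawn here, read from left to right, is a 1,2-shift of hydrogen in a singlet carbene.

Comparing the two drawings, H8-C4 forms, H8-C8 breaks, and C8-C4 rises to a double bond. The chlorine stays on C4 and the ring stays on C8. What remains open is how the hydrogen stands between its two carbons at the saddle point, how the charge is shared out there, how high the barrier is and where the step ends.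

Where is H8 on its way across? It sets out with H8-C8 at 1.12 Å at the reactant end of the path and ends with H8-C4 at 1.09 Å at the product end of the path. Between those ends, the optimised saddle point has H8-C4 at 1.34 Å and H8-C8 at 1.29 Å at the transition state.

How far has each bond changed in electronic terms? Bond orders are Wiberg bond orders in the IAO basis and charges are IAO charges, at B3LYP-D3(BJ)/def2-SVP. The transition state carries a bond order of 0.42 for H8-C4 at the transition state and a bond order of 0.48 for H8-C8. In terms of progress, H8-C4 has made 42% of its change in bond order, and H8-C8 has made 45% of its change in bond order. The carbon-carbon bond between the two reacting atoms has its own value: the calculation assigns a bond order of 1.41 for C8-C4.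

Where between reactant and product does this structure lie? On average the two forming and breaking bonds stand at 43% of their change in bond order, and the saddle point is central. The two changes at H8 also have a synchronicity of 0.96 at the transition state.

Which carbon takes up electrons as the hydrogen crosses? C8 carries -0.26 e on C8 at the reactant end of the path and -0.12 e on C8 at the transition state. At the other carbon, C4 carries -0.15 e on C4 at the reactant end of the path and -0.28 e on C4 at the transition state.

How high is the climb to this saddle point? What follows is free energy (harmonic, 1 atm) at ωB97M-V/def2-TZVP on geometries from B3LYP-D3(BJ)/def2-SVP in the gas phase wherever nothing else is named, with each barrier counted from the minimum at the reactant end of the path. The calculation gives a 7.1 kcal/mol barrier in free energy (harmonic, 1 atm) above the minimum at the reactant end of the path at ωB97M-V/def2-TZVP//B3LYP-D3(BJ)/def2-SVP in the gas phase.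

Where does the step end? The path has a single stage, and it closes with a reaction energy of -57.9 kcal/mol in free energy (harmonic, 1 atm) between the minima at the two ends of the path at ωB97M-V/def2-TZVP//B3LYP-D3(BJ)/def2-SVP in the gas phase.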